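The forecaster saw the structures, the bonds that change, the level and the medium. It saw no number of the calculation. The step as drawn is `COC(=O)[C:5]([CH2:2][CH2:3][C:1](Cl)=[CH2:4])=[CH2:6]>>COC(=O)[C:5](=[CH2:2])[CH2:6][CH2:4][C:1](Cl)=[CH2:3]`. As drawn, from left to right, this step is a Cope rearrangement. The molecules on the two sides of this step are the same, though atoms have changed places: the step is degenerate.

What can be read off the drawing? In the reactant, six atoms form an open chain. C6 is a methylene end doubly bonded to C5, and C5 carries the ester group and is joined to C2. C2 is joined to C3, and C3 is joined to C1. C1 carries the chlorine and is doubly bonded to the methylene end C4. C4-C6 forms and C3-C2 breaks. C1-C3 rises to a double bond, C2-C5 rises to a double bond, C4-C1 drops to a single bond and C5-C6 drops to a single bond.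

Where should the transition state lie along the path? The forecaster reasoned that the same molecule at both ends should place the saddle point centrally. It expected the breaking and forming bonds to be equal in length there.

How long should those two bonds be? The forecaster reasoned that the chlorine and the ester group would take no direct part in the bonds being made or broken. It thought that both groups would stabilise radical character on the central atoms C1 and C5. The forecaster inferred that such groups should tighten the transition state and leave the partial bonds shorter than in the unsubstituted parent.

How high should the barrier be? The forecaster concluded that the same two groups should bring it below that of the unsubstituted parent.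

The geometry comes next. The calculation has C3-C2 at 1.54 Å at the reactant end of the path, and the optimised saddle point has C3-C2 at 1.76 Å at the transition state. The forecast of 1.80 Å for C3-C2 was 0.04 Å too long, which counts as a hit. On the forming side, the saddle point has C4-C6 at 1.76 Å. The forecast of 1.80 Å for C4-C6 was 0.04 Å too long, which counts as a hit. The path closes with C4-C6 at 1.54 Å at the product end of the path. The saddle point itself has a single imaginary frequency of 253i cm-1. C4-C6 makes up 53% of the stretching of the two forming and breaking bonds in the imaginary mode, and C3-C2 makes up 47% of the stretching of the two forming and breaking bonds in the imaginary mode.

Charges are IAO charges and bond orders are Wiberg bond orders in the IAO basis, at B3LYP-D3(BJ)/def2-SVP. On that footing, how far have the bonds come at the saddle point? The two bonds at the centre of the step stand at a bond order of 0.69 for C4-C6 at the transition state and a bond order of 0.70 for C3-C2. Around C1 the saddle point has a bond order of 1.27 for C1-C3 and a bond order of 1.28 for C4-C1. Around C5 it has a bond order of 1.25 for C2-C5 and a bond order of 1.25 for C5-C6. C4-C6 has made 70% of its change in bond order, and C3-C2 has made 29% of its change in bond order. In the mean, the two forming and breaking bonds have made 49% of their change in bond order on average. The blind forecast that the transition state would be central holds: the saddle point is central.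

What of the course of the path? Along the path C4-C6 changes before C3-C2. Along the path the bonds change in one stage, with a synchronicity of 0.58 at the transition state.

How high is the pass? What follows is free energy (low modes after Grimme, 1 M) at ωB97M-V/def2-TZVP on geometries from B3LYP-D3(BJ)/def2-SVP in the gas phase, with each barrier counted from the minimum at the reactant end of the path, wherever nothing else is named. The step carries a barrier that comes to 32.0 kcal/mol above the minimum at the reactant end of the path, in free energy (low modes after Grimme, 1 M) at ωB97M-V/def2-TZVP//B3LYP-D3(BJ)/def2-SVP in the gas phase. The blind forecast of 29.0 kcal/mol for the barrier in free energy (low modes after Grimme, 1 M) above the minimum at the reactant end of the path at ωB97M-V/def2-TZVP//B3LYP-D3(BJ)/def2-SVP in the gas phase was 3.0 kcal/mol too low.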